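Which bonds have to be made and broken in `C/[CH:1]=[NH+:7]\[C-:9](C)N.C[CH3:4]>>C[CH2:1][NH:7][C:9](C)(N)[CH2:4]C`: C9-C4, C1-H4 and C4-H4, or others besides?

The steps classed with this one are steps that start from two molecules, taken from a public data set and computed anew; they share one pattern of bonds with it: a carbon-carbon bond forms, a carbon-hydrogen bond forms, a carbon-hydrogen bond breaks and a carbon-nitrogen double bond becomes a single bond. The sorting looks at the changing bonds and at which of them share an atom, at nothing beyond in the molecules; the members hold up to 10 non-hydrogen atoms.

Let us take the two molecules in turn. The one with the labelled chain is neutral overall but is drawn with two formal charges. In it, C1 bears a methyl group and one hydrogen and is joined by a double bond to N7. N7 bears one hydrogen and the formal positive charge, and a single bond links it to C9. C9 carries the formal negative charge, a methyl group and an amino group. The other molecule is ethane, which takes part through C4, one of its two carbons, and H4, one of the hydrogens on C4. C4-H4 breaks, C1-H4 forms and C9-C4 forms. C1 and C9 stand on either side of N7, so the two ends of this three-atom chain each take up one fragment of ethane. The product has no formal charges. C1 now bears two hydrogens, one of them the former H4; N7 is a neutral amine nitrogen between two carbons; C9 has four non-hydrogen neighbours, C4 among them; and C4 is the methylene carbon of an ethyl group.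

Measured from the separated molecules, the two barriers share one level, B3LYP-D3(BJ)/def2-SVP in the gas phase, which also gave geometries and harmonic frequencies; in this class two molecules meet at the saddle point. A barrier with zero-point energy is the electronic barrier plus the change in the energy that vibrations retain at absolute zero. In electronic energy the barrier is 29.7 kcal/mol, with zero-point energy 28.0 kcal/mol: this step's correction comes to -1.7 kcal/mol. Among 64 steps of this class the correction runs from -1.6 kcal/mol to -0.2 kcal/mol in four cases of five, with -0.9 kcal/mol as its median; the step told here lies under that range. An estimate for a further step of the class: its electronic barrier with 0.9 kcal/mol taken off, give or take 0.7 kcal/mol; at least four counted steps in five bear that out. For this step the median correction gives 28.8 kcal/mol, the computed barrier 28.0 kcal/mol: a gap of 0.8 kcal/mol, outside the margin.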